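On seeing `[CH3:5][OH:7].C[C:1](C)=[N:9]c1ccc(C#N)cc1>>[CH2:5]=[O:7].C[CH:1](C)[NH:9]c1ccc(C#N)cc1`, the forecaster thought that two hydrogens would move at once through a cyclic arrangement. The step drawn here, read from left to right, is an uncatalysed transfer of two hydrogens from an alcohol to an imine. Partner A is `[CH3:5][OH:7]`, which bears H5, C5, O7 and H7, and partner B is `C[C:1](C)=[N:9]c1ccc(C#N)cc1`, which bears C1 and N9. As drawn, C5 of partner A bears H5 and is joined to O7, which bears H7. In partner B, C1 carries two methyl groups and is doubly bonded to N9, and N9 carries an aryl ring with a cyano group. H5-C5 and O7-H7 break, while H5-C1 and H7-N9 form. C5-O7 rises to a double bond and C1-N9 drops to a single bond. The products are `C=O` and `CC(C)Nc1ccc(C#N)cc1`.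

The forecaster pictured H5 leaving C5 as a hydride-like hydrogen and H7 leaving O7 as a proton. H5 would end on C1 and H7 would end on N9. The forecaster reasoned that the cyano group would pull electron density from N9 through the ring. That pull should make C1 a better hydride acceptor and should lower the barrier somewhat. It should also make N9 a weaker base toward the incoming H7, and the forecaster expected the two effects to cancel in part. The two methyl groups were thought to make C1 less electrophilic. The forecaster judged partner A a poor hydride source because its product would gain little stabilization. The hydride transfer from C5 was thought to be the costly part. The forecaster expected a step close to thermoneutral. The forecaster reasoned that one cyclic transition state would have to carry both transfers, with no catalyst or polar medium to assist the proton. The forecaster concluded that these costs would fix the height of the barrier.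

For the geometry, the forecaster expected both transfers to be comparably advanced. It reasoned that carbon-hydrogen bonds are longer than nitrogen-hydrogen bonds. The hydride transfer should then be slightly less advanced than the proton transfer. The forecaster inferred that the transition state should sit centrally along the path, given the near balance of its two ends.

The calculation takes up these questions in turn. The path runs in one stage, and its saddle point has a single imaginary frequency of 904i cm-1. Barriers are counted from the complex of the two partners; unless something else is named they are given in electronic energy, in the gas phase, at ωB97M-V/def2-TZVP//B3LYP-D3(BJ)/def2-SVP. The climb to that saddle point is a barrier in electronic energy above the complex of the two partners at ωB97M-V/def2-TZVP//B3LYP-D3(BJ)/def2-SVP in the gas phase that comes to 38.5 kcal/mol. The blind forecast of 40.0 kcal/mol for the barrier in electronic energy above the complex of the two partners at ωB97M-V/def2-TZVP//B3LYP-D3(BJ)/def2-SVP in the gas phase lies 1.5 kcal/mol over the calculated value and counts as a hit. The balance of the whole step comes out as a 0.1 kcal/mol reaction energy in electronic energy between the minima at the two ends of the path at ωB97M-V/def2-TZVP//B3LYP-D3(BJ)/def2-SVP in the gas phase.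

The geometry comes next, with the bond that joins the moving hydrogen to the imine carbon. The optimised structure has H5-C1 measuring 1.52 Å at the transition state. The forecast of 1.35 Å for H5-C1 is 0.17 Å shorter than the calculated value. The finished bond appears as H5-C1 measuring 1.10 Å at the product end of the path. On the nitrogen side, the saddle point has H7-N9 measuring 1.11 Å at the transition state. The forecast of 1.30 Å for H7-N9 is 0.19 Å longer than the calculated value. The finished bond here appears as H7-N9 measuring 1.02 Å at the product end of the path. The carbon side of partner A has H5-C5 measuring 1.11 Å at the reactant end of the path and H5-C5 measuring 1.27 Å at the transition state. Its oxygen side has O7-H7 measuring 0.98 Å at the reactant end of the path and O7-H7 measuring 1.43 Å at the transition state.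

Electron distribution gives a second reading of the same structure. Bond orders are Wiberg bond orders in the IAO basis and charges are IAO charges, at B3LYP-D3(BJ)/def2-SVP. For the two bonds that form, the bond order of H7-N9 at the transition state, 0.64, is larger than that of H5-C1, 0.32. For the two bonds that break, the bond order of H5-C5 at the transition state, 0.59, is larger than that of O7-H7, 0.25. The heavy-atom framework carries C5-O7 with a bond order of 1.33 at the transition state and C1-N9 with a bond order of 1.32. The carbon of partner A carries -0.16 e on C5 at the reactant end of the path and -0.04 e on C5 at the transition state. Between the two molecules, partner A has taken up 0.03 e of charge at the transition state, and partner B has given up 0.03 e of charge at the transition state.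

The motion across the saddle point involves all four bonds. Of the stretching of the four forming and breaking bonds in the imaginary mode, H5-C1 makes up 36%, and of the stretching of the four forming and breaking bonds in the imaginary mode, O7-H7 makes up 31%. Likewise, of the stretching of the four forming and breaking bonds in the imaginary mode, H5-C5 makes up 22%, and of the stretching of the four forming and breaking bonds in the imaginary mode, H7-N9 makes up 11%.

The last question is the position of the saddle point along the path. H5-C1 stands at 35% of its change in bond order at the transition state, and H5-C5 stands at 38% of its change in bond order. Likewise, H7-N9 stands at 72% of its change in bond order, and O7-H7 stands at 72% of its change in bond order. The two transfers are thus less evenly advanced than the forecaster expected, with the proton further ahead of the hydride. The four forming and breaking bonds have made 54% of their change in bond order on average. The blind forecast that the transition state would be central holds: this is a central transition state.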